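Look first at what sits on the reacting atoms. In `C[CH:5]=[C:2]=[CH2:8]` three carbons stand in a row, C5, C2 and C8, with a double bond on either side of C2. C5 carries a methyl group and the hydrogen H5; C8 is a methylene end. The partner is `O=[C:9]=[O:4]`, where C9 stands between two oxygens, one of them O4. The product is `C[C:5]#[C:2][CH2:8][C:9](=O)[OH:4]`, a carboxylic acid whose chain holds a triple bond.

Which bonds must change? C8-C9 forms and O4-H5 forms, while C5-H5 breaks. C8-C2 drops to a single bond. C2-C5 goes from double to triple as drawn, and the carbon-oxygen bond at O4 ends as the single bond of the acid group. Count the atoms involved, C8, C9, O4, H5, C5 and C2, and you have the ring of six atoms at the transition state.

What would you expect with nothing but the drawings? The forecaster reasoned that the oxygen of the small partner is only weakly basic, so that it would not pull the hydrogen across willingly. It reasoned that H5 sits on a doubly bonded carbon, so that its bond should be strong and costly to break, but it was mistaken about the strength: an allenic C-H bond is much weaker than an ordinary vinylic one. The new carbon-carbon bond and the triple bond were expected to pay back only part of that supposed cost, and the barrier was expected to be high. The forecaster thought that C8 and C9 pair up readily, so that their bond should change before the bond from C5 to H5. With the hydrogen expected to let go only toward the end, the saddle point should lie on the product side. The forecaster pictured a single saddle with no intermediate, so that everything would run in one stage.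

Now follow the path itself, and settle two conventions as you set out. On energies, barriers are counted from the complex of the two partners; unless something else is named they are given in electronic energy, in the gas phase, at B3LYP-D3(BJ)/def2-SVP. On bonding, by bond order is meant the Wiberg bond order in the IAO basis, by charge the IAO charge.

Where do the atoms stand at the reactant end of the stretch? In the calculation, at 4% of the stretch of the path in which the bonds change the electronic energy at B3LYP-D3(BJ)/def2-SVP in the gas phase is 19.6 kcal/mol above the complex of the two partners, with C8-C9 at 2.44 Å (bond order 0.06), O4-H5 at 1.86 Å (0.03), C5-H5 at 1.09 Å (0.85).

Next, keep your eye on H5 between C5 and O4, and on the gap from C8 to C9, at the top of the profile. There, at 63% of that stretch the energy is 46.1 kcal/mol, with C8-C9 at 1.85 Å (bond order 0.55), O4-H5 at 1.41 Å (0.31), C5-H5 at 1.28 Å (0.47).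

How high is that top? The climb comes out as a 46.1 kcal/mol barrier in electronic energy above the complex of the two partners at B3LYP-D3(BJ)/def2-SVP in the gas phase. A second level on the same geometry gives a 49.5 kcal/mol barrier in electronic energy above the complex of the two partners at ωB97M-V/def2-TZVP//B3LYP-D3(BJ)/def2-SVP in the gas phase. On the height, then, the blind forecast of 45.0 kcal/mol for the barrier in electronic energy above the complex of the two partners at B3LYP-D3(BJ)/def2-SVP in the gas phase lies 1.1 kcal/mol under the calculated value and counts as a hit.

Where on the path does the saddle sit? The blind forecast that the transition state would be late does not hold: judged by how far the bond changes have come, the transition state is central.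

As for the sequence of the two bonds, the forecast that C8-C9 would change before C5-H5 along the path has the numbers leaning its way: they put C8-C9 ahead at the saddle, though not by enough on every measure for a firm call.

And the number of stages? The forecast that the path would run in one stage holds: along the path the bonds change in one stage.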